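`C[Si](C)(C)C[C:8]1=[CH:7][C@H:9](C)[O:5]1>>C[Si](C)(C)C[C:8](/[CH:7]=[CH:9]/C)=[O:5]`

`CC(=O)OC[C:8]1=[CH:7][C@H:9](C)[O:5]1>>CC(=O)OC[C:8](/[CH:7]=[CH:9]/C)=[O:5]`

One class holds both reactions shown: taken from left to right as drawn, either one is a four-electron ring opening of a 2H-oxete.

In the (trimethylsilyl)methyl member and the acetoxymethyl member alike, the left-hand side is a four-membered ring of one oxygen and three carbons, with one double bond in the ring and a methyl group on its saturated carbon. By the labels, O5 is bonded to C8 and C9, the ring double bond joins C8 and C7, and C9 is the stereocentre that bears the methyl group. The right-hand side of each member is an open chain, with C8 as a carbonyl carbon and a double bond drawn trans between C7 and C9. For both members, the O5-C9 bond is lost and the ring opens. O5-C8 rises to a double bond, C7-C9 rises to a double bond, and C8-C7 drops to a single bond. The one group that is changed sits on C8, an atom whose bonds change, on each side of both reactions. Its methylene carbon is bonded directly to C8 in both members. Beyond that methylene, one atom further off from C8, stands the silicon of the (trimethylsilyl)methyl member and the ester oxygen of the acetoxymethyl member.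

A reaction energy is, for both members, the difference between the reactant and the product, each at its lowest located minimum, left-hand side subtracted from right-hand side; reaction energies are ranked with their signs, the more negative being the lower, and not ranked at 1.0 kcal/mol or less apart; the level B3LYP-D3(BJ)/def2-SVP and electronic energy are common to the four reaction energies; structures are not part of the comparison: reactants and products are the gas-phase ones in both media.

The (trimethylsilyl)methyl member has a reaction energy of -28.2 kcal/mol in the gas phase, the acetoxymethyl member one of -29.6 kcal/mol; the acetoxymethyl member's reaction energy is the lower of the two, by 1.4 kcal/mol.

Taken in a conductor-like polarizable continuum model of toluene, the reaction energy is -29.3 kcal/mol in the (trimethylsilyl)methyl member's case and -30.7 kcal/mol in the acetoxymethyl member's, so that the acetoxymethyl member lies 1.4 kcal/mol lower.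

The acetoxymethyl member's reaction energy less the (trimethylsilyl)methyl member's equals the energy of an exchange on paper, in which the acetoxymethyl member's reaction runs forwards and the (trimethylsilyl)methyl member's backwards.

The shifts from the gas phase to the conductor-like model of toluene are -1.1 kcal/mol (the (trimethylsilyl)methyl member) and -1.1 kcal/mol (the acetoxymethyl member); the difference is -1.4 kcal/mol both times: unchanged to the tenth.

For this class the count runs over 368 pairs, which draw on 264 reactions: a reaction energy shifts by 0.5 kcal/mol in the median, a difference by 0.3 kcal/mol (sizes only); eight in ten differences change by 0.6 kcal/mol at most; for the 303 pairs that can be ranked in the gas phase, the ranking in the conductor-like model of toluene is the same in 295, reversed in none and too close to call in 8; this pair is part of that count.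

On a further pair from this class, the difference in the gas phase serves as the estimate in the conductor-like model of toluene, to within 0.6 kcal/mol eight times out of ten; in 295 of the 303 ranked pairs the lower member stays the same; for a single reaction energy the median shift is 0.5 kcal/mol, above the difference's 0.3 kcal/mol yet under two times that; the accuracy of the continuum model is not what these counts test.

In this pair the difference is the same to the tenth at both settings, within the rule's 0.6 kcal/mol; in the gas phase as in the conductor-like model of toluene, the lower reaction energy belongs to the acetoxymethyl member.

How often such an estimate holds was counted on some computed cases of the class; for further cases it may hold less often.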